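Look at the labels in `COC(=O)[C:9](C#N)=[N+:3]=[N-:8].C[C:5]#[C:2]CO>>COC(=O)[C@:9]1(C#N)[N:3]=[N:8][C:2](CO)=[C:5]1C`: C9-C5 and N8-C2 are the two bonds you have to make. What has to break? Nothing outright. C9-N3 drops to a single bond, and C5-C2 drops to a double bond. The step drawn here, read from left to right, is a 1,3-dipolar cycloaddition of a diazo compound to an alkyne.

What are you starting from? The molecule on the left is `COC(=O)[C:9](C#N)=[N+:3]=[N-:8]`. Its C9 carries a methyl ester group and a cyano group and is double-bonded to N3; N3 bears the formal positive charge, and the terminal atom N8 bears the formal negative charge. Its partner is `C[C:5]#[C:2]CO`, an alkyne whose triple bond joins C5 and C2, with a methyl group on C5 and a hydroxymethyl group on C2.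

And what stands on the right? One neutral molecule, `COC(=O)[C@:9]1(C#N)[N:3]=[N:8][C:2](CO)=[C:5]1C`, built on a five-membered ring that runs C9, N3, N8, C2, C5. In that ring, N3 and N8 are joined by a double bond. Which atom deserves a last look? C9 now holds four different groups: the ester group, the cyano group, N3 and C5. The drawing gives it one configuration.

The comparison is of electronic energies in the gas phase; one set of geometries, optimised at B3LYP-D3(BJ)/def2-SVP, serves both levels; a reaction energy is the difference between the separate, relaxed molecules of the two sides. At B3LYP/def2-SVP this step's reaction energy is -33.3 kcal/mol; at B3LYP-D3(BJ)/def2-SVP it is -42.2 kcal/mol, a shift of -8.9 kcal/mol. Among the 479 steps counted for this class, the shift has a median of -7.3 kcal/mol, eight of ten from -9.5 kcal/mol to -5.5 kcal/mol; this step is among those counted and lies inside that span. For a further step of this class, take 7.3 kcal/mol off the value at B3LYP/def2-SVP, and the result estimates its reaction energy at B3LYP-D3(BJ)/def2-SVP; the margin is 2.2 kcal/mol, that span's farthest reach from its median; the margin tells how well the one level can stand in for the other in this class, not how accurate either is. This step by the rule: -33.3 kcal/mol less 7.3 kcal/mol comes to -40.6 kcal/mol; the value computed at B3LYP-D3(BJ)/def2-SVP is -42.2 kcal/mol; 1.6 kcal/mol apart, inside the margin.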